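`C/[C:8]([CH3:4])=[CH:1]/[CH:9]=[N:3]/c1ccc([N+](=O)[O-])cc1`

Two methyl groups sit on C8, and one of them is C4, which holds H4 among its three hydrogens. Next to C8 stands C1, and next to that C9, each with one hydrogen. At the far end of the chain, N3 carries a para-nitrophenyl ring and holds no hydrogen. The reaction as drawn is `C/[C:8]([CH3:4])=[CH:1]/[CH:9]=[N:3]/c1ccc([N+](=O)[O-])cc1>>C[C:8](=[CH2:4])/[CH:1]=[CH:9]\[NH:3]c1ccc([N+](=O)[O-])cc1`.

The step drawn here, read from left to right, is a [1,5] sigmatropic shift of hydrogen from a methyl group, cis to the imine carbon and facing the lone pair of nitrogen, to the nitrogen of a 1-azadiene, giving a dienamine.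

What is the molecule on the left? It is an imine: C9 is double-bonded to N3 and single-bonded to C1, and C1 is double-bonded to C8. The two double bonds alternate along the chain C8, C1, C9, N3.

What is the molecule on the right? It is an isomer of the first, with the same chain of atoms. N3 bears the former H4, C9 and the para-nitrophenyl ring. C4 is a methylene end with two hydrogens, double-bonded to C8. The double bond between C1 and C9 is drawn with C8 and N3 cis across it.

Which bonds are new, and which are gone? H4-N3 forms and H4-C4 breaks, as H4 passes from C4 to N3.

What becomes of the bonds between them? C4-C8 rises to a double bond, and C8-C1 drops to a single bond. C1-C9 rises to a double bond, and C9-N3 drops to a single bond.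

Each reaction energy is taken between the reactant and the product, each at its lowest located minimum; the energies are electronic, in the gas phase; one set of geometries, optimised at B3LYP-D3(BJ)/def2-SVP, serves both levels.

From M06-2X/def2-TZVP to ωB97M-V/def2-TZVP this step's reaction energy goes from 0.2 kcal/mol to 1.6 kcal/mol; that is a shift of +1.4 kcal/mol.

In this class, with 71 steps counted, the shift has its median at +1.1 kcal/mol; +0.7 kcal/mol to +1.4 kcal/mol holds eight of ten; this step, one of those counted, lies at the upper end of that span.

Given a further step of the class, add 1.1 kcal/mol to the value at M06-2X/def2-TZVP, and the result estimates its reaction energy at ωB97M-V/def2-TZVP, allowing 0.4 kcal/mol (how far the span above reaches from its median); such a margin covers the move from one level to the other and says nothing of the error left at the second.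

For this step the rule yields 0.2 kcal/mol plus 1.1 kcal/mol, that is 1.3 kcal/mol; the calculation at ωB97M-V/def2-TZVP has 1.6 kcal/mol; 0.3 kcal/mol apart, inside the margin.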